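How does a carboxyl carbon pass from nitrogen to carbon while the chain that receives it is cut in the same step? The reactant `C[CH2:2][CH2:4][O:8][NH:6][C:5](=O)O` is a propyl chain joined through O8 to N6, and N6 carries the carboxylic acid carbon C5. The products are `[H]/[N:6]=[O+:8]/[CH2-:4]` and `C[CH2:2][C:5](=O)O`. Reading the two sides against each other fixes the bookkeeping. C2, the middle methylene of the propyl chain, ends up attached to C5, so C2-C5 forms. C4, the methylene on oxygen, stays with O8 and N6 in the small fragment, so C4-C2 breaks. C5 leaves nitrogen, so N6-C5 breaks. The atoms C4, O8 and N6 link C2 to its new partner C5 in the drawn reactant, and the three of them depart as one fragment with formal charges on O8 and C4.

Three questions remain open. How long are the three bonds at the saddle point? Which of them has changed and which is still waiting? What does C4 do once C2 withdraws from it?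

The starting geometry has a C4-C2 distance of 1.52 Å at the reactant end of the path and an N6-C5 distance of 1.38 Å. The optimised saddle point shows C2-C5 at 1.86 Å and C4-C2 at 2.32 Å and N6-C5 at 1.54 Å at the transition state. For what comes next, by bond order is meant the Wiberg bond order in the IAO basis, by charge the IAO charge. Among the two bonds that are given up, the bond order of C4-C2 at the transition state, 0.31, is smaller than that of N6-C5, 0.82. In terms of progress, C4-C2 stands at 70% of its change in bond order at the transition state, while N6-C5 stands at 27% of its change in bond order. The new bond to the carboxyl carbon is also part of this count: C2-C5 stands at 61% of its change in bond order. Regarding the nitrogen side, along the path N6-C5 lags behind C2-C5, and along the path N6-C5 lags behind C4-C2. The whole event is one continuous motion, as the path has a single stage.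

The methylene C4 keeps its neighbour O8, and the calculation assigns a bond order of 1.35 for C4-O8 at the transition state. Does C2 carry extra electron density as it moves between its two carbon partners? The computed values are a charge of -0.24 e on C2 at the reactant end of the path and a charge of -0.32 e on C2 at the transition state. Its new partner has a charge of 0.58 e on C5 at the reactant end of the path and a charge of 0.50 e on C5 at the transition state.

Where between the two ends does this structure lie? By the bond orders, on average the three forming and breaking bonds stand at 52% of their change in bond order, and the transition state is central.

Only the energies are left. As a convention, barriers are counted from the minimum at the reactant end of the path; unless something else is named they are given in electronic energy, in the gas phase, at B3LYP-D3(BJ)/def2-SVP. The climb to the saddle point is a barrier in electronic energy above the minimum at the reactant end of the path at B3LYP-D3(BJ)/def2-SVP in the gas phase that comes to 98.9 kcal/mol. At the far end, with a C2-C5 distance of 1.51 Å at the product end of the path, the step closes with a 60.2 kcal/mol reaction energy in electronic energy between the minima at the two ends of the path at B3LYP-D3(BJ)/def2-SVP in the gas phase.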